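`CCC(=O)[C:1]1=[CH:2][CH2:9][S:8](=O)(=O)[CH2:6][CH:10]=[C:7]1C`

As drawn, the starting ring carries a propanoyl group on C1 and a methyl group on C7, and its sulfur, S8, holds two oxygens and stands between the methylene carbons C9 and C6: `CCC(=O)[C:1]1=[CH:2][CH2:9][S:8](=O)(=O)[CH2:6][CH:10]=[C:7]1C>>CCC(=O)/[C:1]([CH:2]=[CH2:9])=[C:7](\C)[CH:10]=[CH2:6].O=[S:8]=O`. The step drawn here, read from left to right, is a cheletropic loss of sulfur dioxide from a 2,7-dihydrothiepine 1,1-dioxide to a hexa-1,3,5-triene whose middle double bond is cis along the chain. In the triene that forms, the chain runs cis through the middle double bond, so the two other groups on that bond, one of them a methyl group, stand cis to each other; whether the bond is labelled E or Z depends only on the priority ranks of its groups.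

The ring of the starting material has seven members, six carbons and one sulfur. Its two double bonds lie between C1 and C2 and between C7 and C10, and C1 is bonded directly to C7. The carbonyl carbon of the propanoyl group is attached to C1, and neither C1 nor C7 carries a hydrogen. On the product side stand two molecules: an open-chain triene whose six chain carbons run C9, C2, C1, C7, C10, C6, and sulfur dioxide, which is S8 with its two oxygens. C9-S8 breaks, and C6-S8 breaks. C9-C2 rises to a double bond, C1-C7 rises to a double bond, and C10-C6 rises to a double bond. C2-C1 drops to a single bond, and C7-C10 drops to a single bond. C2 and C10 carry one hydrogen each, while C9 and C6 carry two each and form the methylene ends of the triene.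

Both levels are run on one set of geometries, from B3LYP-D3(BJ)/def2-SVP; reaction energies are differences between the separate, relaxed molecules of the two sides; electronic energies in the gas phase are used throughout. This step's reaction energy is 17.8 kcal/mol at B3LYP-D3(BJ)/def2-SVP and 24.6 kcal/mol at ωB97M-V/def2-TZVP, a shift of +6.8 kcal/mol. Among the 137 steps counted for this class, the shift has its median at +7.2 kcal/mol; +5.3 kcal/mol to +8.6 kcal/mol holds eight of ten; this step, one of those counted, lies inside that span. On a further step of the class, add 7.2 kcal/mol to the value at B3LYP-D3(BJ)/def2-SVP, and the result estimates its reaction energy at ωB97M-V/def2-TZVP; the margin is 1.9 kcal/mol, as far as that span reaches from the median; such a margin covers the move from one level to the other and says nothing of the error left at the second. On this step: 17.8 kcal/mol plus 7.2 kcal/mol gives 25.0 kcal/mol, against 24.6 kcal/mol at ωB97M-V/def2-TZVP, 0.4 kcal/mol away, inside the margin.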